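`C[C:9]#[N+:4][CH-:6]/[C:8](C)=[N:3]/c1ccc(C#N)cc1`

Which bonds between C9, N4, C6, C8 and N3 have to be made and broken in `C[C:9]#[N+:4][CH-:6]/[C:8](C)=[N:3]/c1ccc(C#N)cc1>>C[c:9]1[n:4][cH:6][c:8](C)[n:3]1-c1ccc(C#N)cc1`? The step drawn here, read from left to right, is a ring closure of a C-imidoyl nitrile ylide to an imidazole. One bond has to be made: C9-N3 forms. And how many have to be broken? None: every pair of atoms bonded on the left stays bonded on the right. Three bonds change their drawn order instead. C9-N4 is a triple bond on the left and a double bond on the right. C8-N3 drops to a single bond. C6-C8 rises to a double bond.

Now walk along the reactant. What does the open chain hold? C9 is the nitrile carbon: it bears a methyl group and is joined by its triple bond to N4, which carries the formal positive charge. N4 is bonded on to C6, the carbon with the formal negative charge, and C6 bears one hydrogen. C6 is joined to C8, the imine carbon, which bears the second methyl group and holds the double bond to N3. N3 bears the aryl group, a benzene ring with a cyano group para to N3. The benzene ring and the cyano group carry no labels, and none of their bonds is among those that change. The two ends of the chain are C9 and N3.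

What is new in the product? A five-membered ring, the imidazole, closed by C9-N3. The formal charges on N4 and C6 are gone. N3 now bears C9, C8 and the aryl group, C9 keeps its methyl group, and C6 keeps its one hydrogen.

On geometries from B3LYP-D3(BJ)/def2-SVP throughout: electronic energies in the gas phase, with barriers from the reactant at its lowest located minimum. This step's barrier is 2.4 kcal/mol at B3LYP/def2-SVP and 1.2 kcal/mol at B3LYP-D3(BJ)/def2-SVP: it moves by -1.2 kcal/mol. Its class, 42 steps computed alike, has a median of -0.9 kcal/mol for that change, with eight of ten from -1.2 kcal/mol to 0.0 kcal/mol: this step lies at the lower edge of that span. What to allow for on a next step of this class computed alike: 0.9 kcal/mol around the barrier at B3LYP/def2-SVP with the class's median added, as in eight of ten or more of these steps. This step's own sum, 1.5 kcal/mol, misses its barrier at B3LYP-D3(BJ)/def2-SVP by 0.3 kcal/mol: within the allowance; without the median added the miss is 1.2 kcal/mol; this step is itself among the 42 steps counted.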